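Two reactions are drawn here, the hydrogen member as `[CH:2]#[N+:5][O-:1].CCN(C)[C:6]#[N:4]>>CCN(C)[c:6]1[o:1][n:5][cH:2][n:4]1` and the chloro member as `Cl[C:2]#[N+:5][O-:1].CCN(C)[C:6]#[N:4]>>CCN(C)[c:6]1[o:1][n:5][c:2](Cl)[n:4]1`.

Taken from left to right as drawn, the one reaction is a 1,3-dipolar cycloaddition of a nitrile oxide to a cyano group and so is the other.

Both the hydrogen member and the chloro member have the same cyano compound on the left-hand side, in which C6 is triple-bonded to N4 and also carries a nitrogen bearing an ethyl and a methyl group. Its partner on that side is a nitrile oxide, with C2 triple-bonded to N5 and N5 singly bonded to O1; N5 carries a positive formal charge and O1 a negative one. On the right-hand side each member has one molecule with a five-membered ring, made up of O1, N5, C2, N4 and C6. The new bonds, which the left-hand side lacks, are C2-N4 and O1-C6. The triple bonds C2-N5 and N4-C6 are gone, and their atoms remain bonded to one another as ring bonds; the formal charges on N5 and O1 are gone as well. The one group changed is the substituent on C2: a hydrogen atom in the hydrogen member, a chlorine atom in the chloro member. On each side it sits directly on C2, an atom whose bonds change: on the left-hand side at the carbon end of the nitrile oxide, on the right-hand side on the ring carbon between N4 and N5.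

The level B3LYP-D3(BJ)/def2-SVP and electronic energy are common to the four reaction energies; right-hand side less left-hand side, taken between the separate, relaxed molecules of the two sides: that is either member's reaction energy; the same structures, those optimised in the gas phase, are used in both media; lower means further towards the negative; at 1.0 kcal/mol or less apart, two reaction energies are too close to call.

The hydrogen member's reaction energy in the gas phase amounts to -64.7 kcal/mol, the chloro member's to -74.1 kcal/mol, so that the chloro member lies 9.4 kcal/mol lower.

In a conductor-like polarizable continuum model of acetonitrile the hydrogen member shows a reaction energy of -59.8 kcal/mol, the chloro member one of -70.0 kcal/mol; the difference comes to 10.2 kcal/mol, and the lower value belongs to the chloro member.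

The difference, the chloro member's reaction energy less the hydrogen member's, is itself a reaction energy: that of a formal exchange, the chloro member's reaction run forwards and the hydrogen member's run backwards.

Putting the conductor-like model of acetonitrile in place of the gas phase shifts the hydrogen member's reaction energy by +4.9 kcal/mol and the chloro member's by +4.1 kcal/mol; the difference reads -9.4 kcal/mol in the gas phase and -10.2 kcal/mol in the conductor-like model of acetonitrile and so changes by 0.8 kcal/mol.

For this class the count runs over 60 pairs, which draw on 45 reactions: the median shift of a reaction energy is 3.8 kcal/mol in size, the median change of a difference 0.8 kcal/mol; eight in ten differences change by 1.1 kcal/mol or less; a lower member can be named in the gas phase in 39 pairs: in the conductor-like model of acetonitrile the same member is lower in 35, the other in none, and the call is too close in 4; that count includes this pair.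

On a further pair from this class, no correction is applied: the difference in the gas phase is taken over in the conductor-like model of acetonitrile, and eight times out of ten that misses by 1.1 kcal/mol or less; the ranking is kept in 35 of 39 ranked pairs; for a single reaction energy the median shift is 3.8 kcal/mol, two times the difference's 0.8 kcal/mol or more; the 1.1 kcal/mol reflects how the differences scatter, not how accurate the continuum model is.

The rule, applied to this pair, misses by 0.8 kcal/mol, within the 1.1 kcal/mol allowed; in the gas phase as in the conductor-like model of acetonitrile, the lower reaction energy belongs to the chloro member.

How often such an estimate holds was counted on some computed cases of the class; for further cases it may hold less often.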